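`C[N:7]1[C:2](=[O:6])[C:4](=[O:8])[CH:1]=[C:5]1F`

Note to self, the groups around the reacting atoms as drawn: a methyl group on N7, a fluorine on C5, one hydrogen on C1, and two carbonyl oxygens on adjacent ring carbons, O6 on C2 and O8 on C4: `C[N:7]1[C:2](=[O:6])[C:4](=[O:8])[CH:1]=[C:5]1F>>C/[N:7]=[C:5](\F)[CH:1]=[C:4]=[O:8].[C-:2]#[O+:6]`. As drawn, from left to right, this step is a loss of carbon monoxide from a pyrrole-2,3-dione to an imidoylketene. The reactant, atom by atom. It is a neutral five-membered ring with no formal charges. Going round from the nitrogen: N7, C2, C4, C1, C5, and back to N7. N7 is the one ring heteroatom, and it holds three single bonds, to the methyl carbon, to C2 and to C5. C2 is a carbonyl carbon between N7 and C4, and it bears nothing besides O6. C4 is a second carbonyl carbon, joined to C2 on one side and to C1 on the other. C1 and C5 share the ring's one carbon-carbon double bond, and C5 carries the fluorine next to N7.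

Two ring bonds break, N7-C2 and C2-C4, and these are the two bonds that hold C2 in the ring. C2 is lost with O6 as carbon monoxide: C2-O6 rises to a triple bond, drawn with a formal negative charge on C2 and a formal positive charge on O6. The ring is gone, and what stays is an open chain of N7, C5, C1 and C4. New in that chain: N7-C5 rises to a double bond, which leaves N7 with the methyl group and that double bond. C1-C5 drops to a single bond. C4-C1 rises to a double bond, and C4, which keeps O8, now stands in a ketene unit with two double bonds. C5 keeps its fluorine, C1 its hydrogen.

Both barriers count from the reactant at its lowest located minimum, at B3LYP-D3(BJ)/def2-SVP in the gas phase, with geometries and harmonic frequencies of that level; in this class one molecule passes through the saddle point. The energy that vibrations keep at absolute zero, the zero-point energy, differs between starting point and saddle point: that difference is added. This reaction's barrier: 37.0 kcal/mol in electronic energy, 33.6 kcal/mol with zero-point energy; the correction is -3.4 kcal/mol. 176 reactions counted for the class: a median correction of -3.5 kcal/mol, four in five between -3.7 kcal/mol and -3.2 kcal/mol. Among these reactions a correction of -3.5 kcal/mol brought the electronic barrier to the one with zero-point energy, within a margin of 0.3 kcal/mol, in at least four cases in five. Here: 37.0 kcal/mol less 3.5 kcal/mol leaves 33.5 kcal/mol, against 33.6 kcal/mol computed: 0.1 kcal/mol apart, inside the margin.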